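Everything bonded on the left of the arrow stays bonded on the right, and the drawing stays as it is: the same ester arm, the same quinoline ether, the same pair of aromatic rings on the same quaternary carbon. We put the molecule on the board. `COC(=O)COc1ccc(OCc2ccc3ccccc3n2)c[c:5]1[C:6]1([c:3]2ccccc2)[CH2:4][CH2:2][CH2:1][CH2:8][CH2:7]1` Reading round the saturated ring, we go C6-C7-C8-C1-C2-C4 and back to C6, and that whole loop is the moving part. C4 and C7 flank C6, C2 and C8 come next, and C1 sits opposite. C6 holds the phenyl through C3 and the substituted benzene through C5, whose neighbouring ring carbon carries the ether to the ester arm. The step is a cyclohexane ring moving out of its chair. We let every ring carbon take part and let the aromatic groups ride on C6. A neural network potential named OrbMol v2 supplied both energies and geometries. Before we read any output, we write up the forecast made from the drawing and the motion alone.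

The forecaster began from the bare ring, whose climb out of a chair into a twist-boat passes a half-chair-like crest, and asked how the quaternary centre C6 shifted that baseline. It saw the phenyl at C3 pressing, from its axial seat, on the axial hydrogens at C2 and C8, able to ease this only by turning its face over the ring, while the aryl at C5 was forced to twist by its ortho ether and its geminal neighbour, keeping the aromatic rings in tight contact. It therefore counted the start as already strained. Puckering toward a twist-boat, it thought, carried C2 and C8 away from the phenyl and turned both aryl groups toward bisecting positions, which removed much of that clash and placed the end form lower above the chair than in plain cyclohexane. It judged that the crest dropped less, since torsions around C6 had to eclipse partly on the way and a quaternary centre resisted flattening, yet the ring could put its flattened segment away from C6, at C1, C2, C7 or C8, and that left the barrier near the parent value or a touch below it. The ester side chain and the quinoline arm struck it as remote passengers that added only minor noise.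

Now we turn to the calculation and name the ends of the path. A chair lies at the start and a boat-like form at the end. C5 on C6 is equatorial and C3 on C6 is axial in the starting chair. The path starts from this chair, which need not be the lower one. The potential mimics ωB97M-V in def2-TZVPD. For the ring we track its pucker along the path. The ring's puckering amplitude is 0.57 Å in the chair, 0.57 Å at the top of the barrier and 0.76 Å in the boat-like form. What does it cost to leave the start? Gas-phase electronic energy is meant, counted from the starting minimum. The ring climbs over a barrier of 8.5 kcal/mol. The barrier comes from one initial conformer. We set the forecast beside that figure. On the barrier the forecaster gave 10.0 kcal/mol, which is 1.5 kcal/mol too high. Where does the climb end? The second minimum sits 4.8 kcal/mol above the first. On end minus start the forecaster named 4.5 kcal/mol, which is 0.3 kcal/mol too low. From its new minimum the ring faces a return barrier of 3.7 kcal/mol. We stop the path at the boat-like form. The step ends short of the inverted chair, which was left out.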